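`CC(C)(C)c1ccc[c:9]([O:8][C:2](C)=[S:1])c1`

What does it cost the ring carbon C9 to trade O8 for S1 in `CC(C)(C)c1ccc[c:9]([O:8][C:2](C)=[S:1])c1>>CC(C)(C)c1ccc[c:9]([S:1][C:2](C)=[O:8])c1`? The step drawn here, read from left to right, is a 1,3 shift of an aryl group from oxygen to sulfur in O-aryl thiono compounds. In the reactant, C9 belongs to a benzene ring that bears a tert-butyl group meta to it, and O8 links C9 to C2. C2 carries a methyl group and a double bond to S1. The new bond C9-S1 forms and C9-O8 breaks in the same step. O8-C2 rises to a double bond, and C2-S1 drops to a single bond. Three questions are open: how long are the two bonds at C9 at the saddle point, how far has each changed, and what becomes of the charge on O8 and S1?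

The path opens with C9-O8 at 1.39 Å at the reactant end of the path and closes with C9-S1 at 1.78 Å at the product end of the path. The optimised saddle point has 2.31 Å for C9-S1 and 1.88 Å for C9-O8 at the transition state, along with a single imaginary frequency of 567i cm-1. Charges are IAO charges and bond orders are Wiberg bond orders in the IAO basis, at B3LYP-D3(BJ)/def2-SVP. On that measure, C9-S1 stands at 51% of its change in bond order at the transition state, and C9-O8 stands at 56% of its change in bond order. At the transition state, C9-O8 and C9-S1 are about equally far along, and this is a central transition state. Between the two heteroatoms, the calculation finds a bond order of 1.50 for O8-C2 at the transition state and a bond order of 1.37 for C2-S1.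

What do the two heteroatoms do with their charge on the way to this point? The oxygen end shows -0.28 e on O8 at the reactant end of the path, then -0.35 e on O8 at the transition state. The sulfur end shows -0.15 e on S1 at the reactant end of the path, then -0.06 e on S1 at the transition state.

The path has a single stage. Energies are given in electronic energy at ωB97M-V/def2-TZVP//B3LYP-D3(BJ)/def2-SVP in the gas phase and a barrier is counted from the minimum at the reactant end of the path, unless something else is named. For the cost asked about at the outset, the calculation gives a barrier of 44.1 kcal/mol in electronic energy above the minimum at the reactant end of the path at ωB97M-V/def2-TZVP//B3LYP-D3(BJ)/def2-SVP in the gas phase. The step ends with a reaction energy of -12.0 kcal/mol in electronic energy between the minima at the two ends of the path at ωB97M-V/def2-TZVP//B3LYP-D3(BJ)/def2-SVP in the gas phase.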